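In `C[C:2](C)=[N+:3](CC#N)[B-:1](F)(F)[CH2:6][CH:7]=[CH2:5]>>C[C:2](C)([CH2:5][CH:7]=[CH2:6])[N:3](CC#N)[B:1](F)F`, B1 carries two fluorines and an allyl chain, whose methylene end C6 is the atom on boron. C7 stands in the middle of that chain, and C5 is its outer alkene carbon. B1 is also bonded to N3, which bears a cyanomethyl group and is double-bonded to C2. Two methyl groups sit on C2. On the left side, B1 has a formal negative charge and N3 a formal positive one.

Which bonds have to change? Comparing the two sides, C5-C2 forms and C6-B1 breaks. C7-C6 rises to a double bond, while C5-C7 and N3-C2 each drop to a single bond.

The step drawn here, read from left to right, is a transfer of the allyl group from boron to the imine carbon within the adduct of an allylborane with an imine, over a ring of six, giving an aminoborane.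

What shape does that ring take at the saddle point? The optimised structure has a chair, with its atoms lying roughly as in the chair form of cyclohexane.

How high is this saddle point above its reactant? For the height to mean anything, the convention must come with it: what follows is electronic energy at ωB97M-V/def2-TZVP on geometries from B3LYP-D3(BJ)/def2-SVP in the gas phase, with each barrier counted from the reactant at its lowest located minimum, wherever nothing else is named. On that footing, the calculation finds a barrier of 11.6 kcal/mol in electronic energy above the reactant at its lowest located minimum at ωB97M-V/def2-TZVP//B3LYP-D3(BJ)/def2-SVP in the gas phase.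

Is that the one number for the barrier of this saddle point? Keeping the same geometries and changing the level answers this: the barrier in electronic energy above the reactant at its lowest located minimum in the gas phase, always with the saddle point and the minima on both sides as optimised at B3LYP-D3(BJ)/def2-SVP, comes to 8.3 kcal/mol at B3LYP-D3(BJ)/def2-SVP, 10.4 kcal/mol at B3LYP-D3(BJ)/def2-TZVP, 10.2 kcal/mol at M06-2X/6-311+G(d,p), 10.1 kcal/mol at ωB97X-D/def2-SVP and 11.6 kcal/mol at ωB97M-V/def2-TZVP.

How does each of these levels stand against the level that supplied the geometries? Taking them in turn, going from B3LYP-D3(BJ)/def2-SVP to B3LYP-D3(BJ)/def2-TZVP//B3LYP-D3(BJ)/def2-SVP, in electronic energy in the gas phase, raises the barrier, counted from the reactant at its lowest located minimum, by 2.1 kcal/mol. Next, going from B3LYP-D3(BJ)/def2-SVP to M06-2X/6-311+G(d,p)//B3LYP-D3(BJ)/def2-SVP, in electronic energy in the gas phase, raises the barrier, counted from the reactant at its lowest located minimum, by 1.9 kcal/mol. For the third comparison, going from B3LYP-D3(BJ)/def2-SVP to ωB97X-D/def2-SVP//B3LYP-D3(BJ)/def2-SVP, in electronic energy in the gas phase, raises the barrier, counted from the reactant at its lowest located minimum, by 1.8 kcal/mol.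

Where does the step lead? It ends at `[CH2:6]=[CH:7][CH2:5][C:2](C)(C)[N:3](CC#N)[B:1](F)F`, a structure drawn with no formal charges on B1 or N3.

The step has a -18.0 kcal/mol reaction energy in electronic energy between the minima at the two ends of the path at ωB97M-V/def2-TZVP//B3LYP-D3(BJ)/def2-SVP in the gas phase.

The path shows a -16.3 kcal/mol reaction energy in electronic energy between the minima at the two ends of the path at B3LYP-D3(BJ)/def2-SVP in the gas phase.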